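Bonds change around the ketone of this step: `CC(=O)O[C@@H]1OC(=O)[C@@](C)([C:3](C)=[O:2])[C@@H]1C(C)C.[IrH+:6]<-1<-2<-3<-4<-5(<-[cH]6[cH-]2[cH]3[cH]5[cH]64)[O:4]CC[NH:5]1C>>CC(=O)O[C@@H]1OC(=O)[C@@](C)([C@@H:3](C)[OH:2])[C@@H]1C(C)C.[Ir+:6]<-1<-2<-3<-45([O:4]CC[N:5]5C)<-[cH]5[cH]4[cH]1[cH-]2[cH]35`. As drawn, C3-H6 and O2-H5 form, and Ir6-H6 and N5-H5 break. At the start Ir6 bears cyclopentadienyl and an amino alkoxide. The metal carries the hydride H6, and the amine N5 carries a methyl group and the proton H5, with an ethylene chain joining N5 to O4. The ketone carbon C3 belongs to an acetyl group on the quaternary carbon of a lactone ring, with an isopropyl group on the neighbouring ring carbon and an acetate further round. The step is the reduction of a carbonyl group by an iridium hydride and the amine bound beside it. The whole is neutral, as the charges drawn on the metal and on its ring cancel. The neural network potential OrbMol v2 supplied the energies and structures. The two drawn molecules make up one complex at the start and at the end.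

The forecaster was given the drawing, the kind of step, the method and a note on the starting form, and no number. The forecaster read the neighbouring hydride and amine proton as a pair that the ketone could take in a concerted, asynchronous step, with hydride transfer to C3 leading and O2, already hydrogen-bonded to H5, collecting its proton late, perhaps after the saddle point. It judged the hydride fairly nucleophilic, as the cyclopentadienyl ring donates strongly and the anionic O4 pushes further electron density onto the metal, and this argued for a lower barrier than a neutral chelate would give. Against this it set the crowding that the metal fragment met at C3, beside a quaternary ring carbon and flanked by the isopropyl group, and it ranked that above the weak electron pull of the lactone and acetate. It also noted that the attraction holding the hydrogen-bonded start together was not credited to the saddle point. For the energy of the step it weighed the new carbon-hydrogen and oxygen-hydrogen bonds against the strong iridium-hydrogen and nitrogen-hydrogen bonds lost, took the unsaturated amido metal to be relieved by nitrogen and oxygen donation, let the new alcohol hydrogen-bond back, and arrived at a slightly uphill step. It reasoned that a near-neutral step pointed to a central to slightly late saddle point.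

OrbMol v2 approximates ωB97M-V/def2-TZVPD, and a small network trained at that level on similar steps corrected its electronic energies. The electronic energies include no zero-point energy, and a hydrogen moves in this step. The zero is the starting minimum, with gas-phase electronic energy. The calculated profile gives a 22.7 kcal/mol barrier. The start is one located arrangement of the partners, in one conformer, which need not be the lowest. The forecast of 11.0 kcal/mol for the barrier came out 11.7 kcal/mol too low. The second minimum sits 3.9 kcal/mol above the first. The guess for the end minus the start, 3.0 kcal/mol, was 0.9 kcal/mol too low. The profile also holds a return barrier of 18.8 kcal/mol.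

The hydride still bridges metal and carbon at the transition state, nearer to carbon, while the proton is on the move. At the saddle point C3-H6 is 1.24 Å, after the step 1.10 Å. The guess of 1.58 Å for C3-H6 at the saddle was 0.34 Å too long. Ir6-H6 runs from 1.58 Å before the step to 1.89 Å at the saddle point. The guess of 1.74 Å for Ir6-H6 at the transition state was 0.15 Å too short. N5-H5 goes from 1.02 Å before the step to 1.17 Å in the transition structure. No length is given for O2-H5 at the saddle point, where the method is less certain. O2-H5 is 0.97 Å after the step. The ketone becomes an alcohol across the step: O2-C3 is 1.21 Å before the step, 1.32 Å at the saddle and 1.42 Å after the step. The chelate responds as well: before the step Ir6-N5 is 2.14 Å, at the transition state 2.08 Å, after the step 1.93 Å, and Ir6-O4 goes from 2.06 Å through 2.01 Å in the transition structure to 1.96 Å. The angles at the moving hydrogens complete the picture: the angle Ir6-H6-C3 measures 140° at the saddle, and the angle N5-H5-O2 is 166° in the transition state.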